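`N#C[C@H:3]1[C:2](=O)[CH:9]=[C:8]1Oc1ccccc1`

The bonds at stake are C2-C3, C2-C9, C8-C3 and C9-C8, in the step drawn as `N#C[C@H:3]1[C:2](=O)[CH:9]=[C:8]1Oc1ccccc1>>N#C/[CH:3]=[C:8](\Oc1ccccc1)[CH:9]=[C:2]=O`. As drawn, from left to right, this step is an electrocyclic ring opening of a cyclobutenone to a vinylketene. Of the four, C2-C3 breaks. C2-C9 rises to a double bond. C8-C3 rises to a double bond as well. C9-C8 drops to a single bond. The other three bonds join atoms that are bonded on both sides of the arrow, and the list holds no bond that forms between atoms drawn apart.

The reactant is a four-membered ring with a ketone in it. Its ring atoms are C2, C3, C8 and C9. C2 carries the carbonyl oxygen and is bonded to C3 and C9. C3 carries a hydrogen and the cyano group, and it is drawn as a stereocentre. C8 carries the phenoxy group and is bonded to C3, with a drawn double bond to C9, which carries a hydrogen. On the other side of the arrow the chain is open: C3 and C8 are joined by a double bond, C9 stands between C8 and C2, and C2 has double bonds to C9 and to its oxygen. Neither the phenoxy group nor the cyano group has a bond among the four on the list.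

Several questions are open. Where along the stretch in which the bonds change does the transition state lie? How high is it? How far has C2-C3 gone by then? In how many stages do the bonds change?

Two conventions come in here. In this account, barriers are counted from the minimum at the reactant end of the path; unless something else is named they are given in electronic energy, in the gas phase, at B3LYP-D3(BJ)/def2-SVP. By bond order is meant the Wiberg bond order in the IAO basis.

The place to begin is the top of the energy profile. The transition state comes at 60% of the stretch of the path in which the bonds change. The atoms to look at there are C2 and C3, the pair that has to part. At 60% of the stretch of the path in which the bonds change the electronic energy at B3LYP-D3(BJ)/def2-SVP in the gas phase is 14.5 kcal/mol above the minimum at the reactant end of the path, with C2-C3 at 2.15 Å (bond order 0.37). The climb to this saddle point comes out as a barrier in electronic energy above the minimum at the reactant end of the path at B3LYP-D3(BJ)/def2-SVP in the gas phase that comes to 14.5 kcal/mol, and beside it stands a barrier in electronic energy above the minimum at the reactant end of the path at ωB97M-V/def2-TZVP//B3LYP-D3(BJ)/def2-SVP in the gas phase that comes to 18.6 kcal/mol. Judged by how far the bond changes have come, the transition state is central. C2-C3 is half changed at 54% of the stretch of the path in which the bonds change. As for the number of stages, along the path the bonds change in one stage.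

Further along the path, the atoms to look at are again C2 and C3, now at the close of the stretch in which the bonds change. At 99% of the stretch of the path in which the bonds change the electronic energy at B3LYP-D3(BJ)/def2-SVP in the gas phase is 6.7 kcal/mol above the minimum at the reactant end of the path, with C2-C3 at 2.52 Å (bond order 0.08). The point at 99% of that stretch is not the path's end: its energy stands 11.2 kcal/mol above the minimum at the product end of the path. The step as a whole comes out with a reaction energy of -4.5 kcal/mol in electronic energy between the minima at the two ends of the path at B3LYP-D3(BJ)/def2-SVP in the gas phase.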